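The problem as it is set: the reaction is `CC1[NH:4][C:6]1(O)[OH:9].C[CH:1]=[CH2:5]>>CC([NH:4][CH:1](C)[CH3:5])[C:6](O)=[O:9]`, in which the three-membered ring compound `CC1NC1(O)O` and the alkene `C=CC` give one product, `CC(C)NC(C)C(=O)O`. On the convention of the answer: energies are given in electronic energy at B3LYP-D3/TZVP in the gas phase, unless something else is named, and a barrier is counted from the separate reactants, each as the data set optimised it on its own. Bond orders and charges are ours, at B3LYP-D3(BJ)/def2-SVP on the geometries of the RGD1 data set; the energies are that set's own, at B3LYP-D3/TZVP; the set assigned the saddle point to this reaction with a trained classifier, and it reports no path followed from it at a DFT level. How high is the barrier, and where between the two sides does the transition state stand?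

The solution begins with the drawn structures. In the reactant, N4 and C6 are two of the three ring atoms, and C6 bears two hydroxyl groups, one of which is O9 with H9. The alkene has a terminal carbon, C5, and an inner carbon, C1, which bears a methyl group. In the product, the former H9 sits on C5 and N4 is bonded to C1. C6 has become the carbon of a carboxylic acid group, and the three-membered ring is gone. Four bonds therefore change as drawn: C5-H9 forms, C1-N4 forms, O9-H9 breaks and N4-C6 breaks. Besides these, C6-O9 rises to a double bond and C1-C5 drops to a single bond. The six reacting atoms C1, C5, H9, O9, C6 and N4 close a ring at the transition state.

What would one expect from the structures alone? The forecaster reasoned that the step should release much energy, since an acid carbonyl group is made and the small ring is opened. It argued nevertheless that an ordered six-atom arrangement with a plain alkene would demand much reorganisation of electrons, so that the barrier should be neither small nor extreme. On the geometry, the forecaster pictured the new bond from nitrogen to the alkene as still long at the saddle point. The forecaster thought the ring bond would by contrast be clearly stretched, since opening the small ring should cost little.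

The energies come next. For the climb the calculation gives a barrier in electronic energy at B3LYP-D3/TZVP in the gas phase (above the separate reactants, each as the data set optimised it on its own) that comes to 28.4 kcal/mol. On this height: the blind forecast of 34.0 kcal/mol for the barrier in electronic energy at B3LYP-D3/TZVP in the gas phase (above the separate reactants, each as the data set optimised it on its own) lies 5.6 kcal/mol over the calculated value. Between the two sides the calculation gives a reaction energy of -56.9 kcal/mol in electronic energy at B3LYP-D3/TZVP in the gas phase (between the molecules of the two sides, each as the data set optimised it on its own). For the back reaction it gives an 85.3 kcal/mol reverse barrier in electronic energy at B3LYP-D3/TZVP in the gas phase (above the product as the data set optimised it on its own).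

The second question is how far each bond has changed at the saddle point. The calculated geometry there has C5-H9 at 1.38 Å and C1-N4 at 1.99 Å and O9-H9 at 1.23 Å and N4-C6 at 1.54 Å at the transition state. On the new bond to nitrogen: the forecast of 2.15 Å for C1-N4 is 0.16 Å longer than the calculated value. On the ring bond: the forecast of 1.95 Å for N4-C6 is 0.41 Å longer than the calculated value.

Lengths alone give no share of a change, and bond orders are needed for that; the charges are IAO charges and the bond orders are of Wiberg's kind, in the IAO basis, at B3LYP-D3(BJ)/def2-SVP on the data set's geometries. For the hydrogen between its two partners, O9-H9 stands at 49% of its change in bond order at the transition state, and C5-H9 stands at 45% of its change in bond order. For nitrogen between its two carbons, C1-N4 stands at 44% of its change in bond order, and N4-C6 stands at 19% of its change in bond order. The ring bond stands apart from the other three in this count: at the transition state, C1-N4 is further along than N4-C6, and at the transition state, O9-H9 is further along than N4-C6. Over all four, the four forming and breaking bonds have made 39% of their change in bond order on average at the transition state, and the calculation gives a synchronicity of 0.83 at the transition state. On the position of the saddle point between the two sides: this is an early transition state.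

Answer: a barrier of 28.4 kcal/mol in electronic energy at B3LYP-D3/TZVP in the gas phase (above the separate reactants, each as the data set optimised it on its own); an early transition state.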